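`Cc1ccc(S[C@H:3]([C@H:5]2[O:8][CH2:2][CH2:4][NH:1][CH2:6]2)c2ccccc2)cc1`

The molecule holds two benzene rings and one saturated ring, and no ring shares an atom with another. The first benzene ring carries a methyl group and, opposite it, a sulfur atom, and that sulfur is bonded to C3. C3 also carries the second benzene ring as a phenyl group and is bonded to C5 of the saturated ring.

`Cc1ccc(S[C@H:3]([C@H:5]2[O:8][CH2:2][CH2:4][NH:1][CH2:6]2)c2ccccc2)cc1`

The saturated ring runs C5-C6-N1-C4-C2-O8 and closes through a bond from O8 back to C5, with N1 and O8 across from each other. N1 carries H1. The motion is a morpholine ring passing out of its chair. The cost of that motion is the subject of this answer. The source of the geometries and energies is a neural network potential named OrbMol v2. The chair is the one in which C3 on C5 is equatorial and H1 on N1 is equatorial. From the chair the ring moves to a twist-boat.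

The forecaster took the parent carbocycle as its yardstick, with a half-chair-like crest and a twist-boat some way above the chair. It reasoned that the shorter carbon-oxygen bonds around O8 tightened the ring and stiffened the torsions about that atom, while the missing hydrogens on O8 and the lone pair on N1 removed some eclipsing. It took these effects to cancel largely, but it saw the lone-pair alignments of the chair lost, and it placed the twist-boat a little higher than in the carbocycle. It judged that C3, with its two arms, stayed pseudo-equatorial along the path, adding no severe axial clash but some gauche strain beside C6 and O8 as the torsion about C5-C6 flattened. Those arms could rotate to relieve contacts, at the price of a little lost dispersion contact with the ring. H1 was small, and its drift toward a flagpole-like position cost little. The forecaster therefore put the barrier slightly above the parent value and the end point modestly above the parent's twist-boat.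

The potential was trained to match ωB97M-V/def2-TZVPD. The calculation then supplies the figures for this ring. Counting starts at the first minimum, with gas-phase electronic energy. The ring makes a climb of 10.2 kcal/mol to the saddle point. A single starting conformer underlies the barrier. The guess for the barrier, 11.0 kcal/mol, was 0.8 kcal/mol too high. Counted from the start, the final form is 3.8 kcal/mol higher. On end minus start the forecaster said 6.5 kcal/mol, which is 2.7 kcal/mol too high. The profile also contains a barrier of 6.4 kcal/mol for the way back. Two measures describe the geometry at each point, one for the whole ring and one for the atom N1. In the chair the total pucker of the ring is 0.59 Å, at the top of the barrier 0.54 Å, in the twist-boat 0.73 Å. The total of the bond angles around N1 is about 330° in the chair, 338° at the top of the barrier and about 330° in the twist-boat. The step stops before the opposite chair, which was left out.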